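`N#CC[N:3]=[N+:8]=[N-:7].COC(=O)C[C:2]#[CH:6]`

Start with what does not change, and check it. Both reactions use the azide `N#CC[N:3]=[N+:8]=[N-:7]`, whose N3 carries a methylene with a cyano group, and in both the alkyne ends in C6, which carries a hydrogen. The (methoxycarbonyl)methyl member, drawn with its labels, is `N#CC[N:3]=[N+:8]=[N-:7].COC(=O)C[C:2]#[CH:6]>>COC(=O)C[c:2]1[n:3](CC#N)[n:8][n:7][cH:6]1`. The 3,5-difluorophenyl member takes `[CH:6]#[C:2]c1cc(F)cc(F)c1` as its alkyne and ends in `N#CC[n:3]1[n:8][n:7][cH:6][c:2]1-c1cc(F)cc(F)c1`. In each reaction two bonds form, N3-C2 and N7-C6. Both products carry a five-membered ring of three nitrogens and two carbons.

One thing differs: the group on C2. In the (methoxycarbonyl)methyl member a methylene stands between C2 and the ester group, and in the 3,5-difluorophenyl member the ring of the group is bound to C2 directly. C2 gains a bond in the reaction, N3-C2. The change sits on a reacting atom itself, and the other alkyne carbon, C6, carries the same hydrogen throughout.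

What has to be known? Does a swap on C2 move the barrier at all, and by how much? Does it reach only N3-C2, or N7-C6 as well? Does it alter where the step ends?

The barrier comes first, and a barrier means nothing without its convention: here the level is ωB97M-V/def2-TZVP//B3LYP-D3(BJ)/def2-SVP in the gas phase, energies are told in electronic energy and a barrier is measured from the separated molecules, save where something else is named. On the effect of the swap, the calculation finds that going from the (methoxycarbonyl)methyl member to the 3,5-difluorophenyl member raises the barrier in electronic energy above the separated molecules at ωB97M-V/def2-TZVP//B3LYP-D3(BJ)/def2-SVP in the gas phase by 2.0 kcal/mol, from 15.7 kcal/mol to 17.7 kcal/mol.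

That gap is a single energy, and it says nothing yet about the structures behind it. For those, each member's transition state has to be examined, starting with N3-C2, the bond at the changed carbon, and going on to N7-C6. Two terms need fixing for that: by bond order is meant the Wiberg bond order in the IAO basis, by charge the IAO charge, at B3LYP-D3(BJ)/def2-SVP. Where on the path does each saddle point stand? In the computed structures, the transition state is early in both members.

How far have the forming bonds come in each member, what charge sits on N3, N7, C2 and C6, and how evenly do the bonds change? For all of these, the two members are about the same in the mean share of their change in bond order that the two forming bonds have made, the charge on N3, the charge on N7, the charge on C2, the charge on C6 and the synchronicity, all at the transition state.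

The other end of the step still has to be checked. Does the swap on C2 reach the products? In the calculation, the reaction energy in electronic energy between the separate, relaxed molecules of the two sides at ωB97M-V/def2-TZVP//B3LYP-D3(BJ)/def2-SVP in the gas phase for the 3,5-difluorophenyl member, -72.8 kcal/mol, is higher than that for the (methoxycarbonyl)methyl member, -78.2 kcal/mol.

One test remains for a sceptic, on how much the effect hangs on the method: the barrier in electronic energy above the separated molecules at B3LYP-D3(BJ)/def2-SVP in the gas phase for the 3,5-difluorophenyl member, 11.8 kcal/mol, is higher than that for the (methoxycarbonyl)methyl member, 8.7 kcal/mol.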